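`CCC[C@@H:2]1[CH2:8][CH:7]=[N:4]1>>CCC/[CH:2]=[N:4]/[CH:7]=[CH2:8]`

`Fc1ccc([C@@H:2]2[CH2:8][CH:7]=[N:4]2)cc1>>Fc1ccc(/[CH:2]=[N:4]/[CH:7]=[CH2:8])cc1`

Each of the two reactions drawn here, read from left to right, is a four-electron ring opening of a 1-azetine.

The same four atoms react in both reactions. Each reactant is a ring of four atoms, three carbons and one nitrogen, with one carbon-nitrogen double bond. Going round the ring, N4 is double-bonded to C7, C7 is joined to the methylene carbon C8, C8 to C2, and C2 back to N4. C2 bears one hydrogen and is a stereocentre as drawn. In each reaction C2-C8 breaks and no new sigma bond forms between ring atoms. C7-N4 drops to a single bond, C8-C7 rises to a double bond, and N4-C2 rises to a double bond. The one group that is changed stands directly on C2, an atom that loses a bond in this step: the propyl member carries a straight chain of three carbons there, and the 4-fluorophenyl member a benzene ring with fluorine para to the point of attachment. Each product is an open chain of C2, N4, C7 and C8 in that order, ending in a methylene carbon, with the group still on C2.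

Either member's barrier starts from the reactant at its lowest located minimum; the geometries come from B3LYP-D3(BJ)/def2-SVP for both levels; gaps of 1.0 kcal/mol or less are left uncalled; every barrier below is an electronic energy in the gas phase.

The barriers at B3LYP/def2-SVP are 31.4 kcal/mol for the propyl member and 25.3 kcal/mol for the 4-fluorophenyl member, a gap of 6.1 kcal/mol with the 4-fluorophenyl member as the lower.

At B3LYP-D3(BJ)/def2-SVP, the propyl member has a barrier of 31.6 kcal/mol and the 4-fluorophenyl member one of 25.5 kcal/mol: the 4-fluorophenyl member has the lower one, by 6.1 kcal/mol.

Between B3LYP/def2-SVP and B3LYP-D3(BJ)/def2-SVP the two barriers move by +0.2 kcal/mol (the propyl member) and +0.2 kcal/mol (the 4-fluorophenyl member): taken as the 4-fluorophenyl member's barrier less the propyl member's, the gap is -6.1 kcal/mol before the change and after, no move to the tenth.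

Over 399 counted pairs, made of 336 reactions of this class, barriers move by 0.3 kcal/mol in the median, gaps by 0.2 kcal/mol, each taken without its sign; in eight of ten pairs the gap moves by 0.8 kcal/mol at most; among the 266 pairs with a called gap at B3LYP/def2-SVP the order is the same at B3LYP-D3(BJ)/def2-SVP for 254, the other way round for none and too close to call for 12; the count holds this pair too.

Turning to a further pair of the class, the gap at B3LYP-D3(BJ)/def2-SVP is estimated as the gap at B3LYP/def2-SVP, plus or minus 0.8 kcal/mol in eight cases of ten; a barrier by itself moves by 0.3 kcal/mol in the median, more than a gap (0.2 kcal/mol) but less than twice as far; how true either level is lies outside these numbers.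

With 0.0 kcal/mol, the move of this pair's gap lies within the 0.8 kcal/mol that eight of ten keep; the pair's order holds: the 4-fluorophenyl member has the lower barrier at B3LYP/def2-SVP and at B3LYP-D3(BJ)/def2-SVP.

How often such an estimate holds was counted on some computed cases of the class; for further cases it may hold less often.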